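`C=CC[N:5]=[N+:3]=[N-:2].C[C:9]1=[CH:6]C1`

Before any energy is quoted, what has to happen to the bonds? N5-C9 forms and N2-C6 forms. These two new bonds join the azide `C=CC[N:5]=[N+:3]=[N-:2]` to the cyclopropene `C[C:9]1=[CH:6]C1`. N5 carries the allyl group, N2 is the terminal nitrogen, and N3 lies between them. C9 carries the methyl group and C6 a hydrogen. In the drawn structures C9-C6 drops to a single bond, and so does N5-N3. The product `C=CC[N:5]1[N:3]=[N:2][C@H:6]2C[C@@:9]12C` holds a five-membered ring of three nitrogens and two carbons, sharing the carbon-carbon edge with the three-membered ring that was there from the start.

At the saddle point the reacting atoms N5, N3, N2, C6 and C9 form a ring of five atoms. That much is structure. A sceptic then asks what a height means until its reference is fixed. From which zero is it counted, in which kind of energy, and on whose geometries? Here the convention: barriers are counted from the separated molecules; unless something else is named they are given in electronic energy, in the gas phase, at B3LYP-D3(BJ)/def2-SVP. The saddle point and the minima on both sides were optimised at that level, and all other levels are single points on those structures.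

How high is the climb at the geometry's own level? The optimisation yields a 10.0 kcal/mol barrier in electronic energy above the separated molecules at B3LYP-D3(BJ)/def2-SVP in the gas phase. What lies on the product side? The same treatment finds a -52.9 kcal/mol reaction energy in electronic energy between the separate, relaxed molecules of the two sides at B3LYP-D3(BJ)/def2-SVP in the gas phase.

Is that number a property of the step, or of the level that produced it? The way to know is to ask each remaining level in turn. Take the level with the other functional family and a triple-zeta basis to begin with: going from B3LYP-D3(BJ)/def2-SVP to M06-2X/def2-TZVP//B3LYP-D3(BJ)/def2-SVP, in electronic energy in the gas phase, raises the barrier, counted from the separated molecules, by 8.2 kcal/mol. Its answer for the product side is a -51.0 kcal/mol reaction energy in electronic energy between the separate, relaxed molecules of the two sides at M06-2X/def2-TZVP//B3LYP-D3(BJ)/def2-SVP in the gas phase.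

Next come two levels that share a functional and differ in basis set. With the Pople-type basis, going from B3LYP-D3(BJ)/def2-SVP to ωB97X-D/6-311+G(d,p)//B3LYP-D3(BJ)/def2-SVP, in electronic energy in the gas phase, raises the barrier, counted from the separated molecules, by 5.2 kcal/mol. On the product side this single point gives a -56.1 kcal/mol reaction energy in electronic energy between the separate, relaxed molecules of the two sides at ωB97X-D/6-311+G(d,p)//B3LYP-D3(BJ)/def2-SVP in the gas phase. With the other basis, going from B3LYP-D3(BJ)/def2-SVP to ωB97X-D/def2-TZVP//B3LYP-D3(BJ)/def2-SVP, in electronic energy in the gas phase, raises the barrier, counted from the separated molecules, by 7.6 kcal/mol. Here the product side comes out as a -53.1 kcal/mol reaction energy in electronic energy between the separate, relaxed molecules of the two sides at ωB97X-D/def2-TZVP//B3LYP-D3(BJ)/def2-SVP in the gas phase.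

What, then, does a reader have to carry away when someone quotes a barrier for this cycloaddition? The level's name along with the figure, and side by side the barrier in electronic energy above the separated molecules in the gas phase, always with the saddle point and the minima on both sides as optimised at B3LYP-D3(BJ)/def2-SVP, comes to 10.0 kcal/mol at B3LYP-D3(BJ)/def2-SVP, 18.2 kcal/mol at M06-2X/def2-TZVP, 15.1 kcal/mol at ωB97X-D/6-311+G(d,p) and 17.6 kcal/mol at ωB97X-D/def2-TZVP.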